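How far along its path does the saddle point of this step lie, and does the step go with its class?

Start with the ring of reacting atoms at the saddle point. Its five atoms come from the two molecules on the left of this reaction: `c1ccc([CH:9]=[N+:7]=[N-:4])cc1.FC(F)[C:3]#[CH:2]>>FC(F)[C:3]1=[CH:2][N:4]=[N:7][C@H:9]1c1ccccc1`. The step drawn here, read from left to right, is a 1,3-dipolar cycloaddition of a diazo compound to an alkyne.

Take the partners one at a time. The diazo compound is `c1ccc([CH:9]=[N+:7]=[N-:4])cc1`. Its chain of three atoms runs C9, N7, N4. C9 bears one hydrogen and a phenyl group, N7 stands in the middle with a formal positive charge, and N4 at the open end has a formal negative charge. As drawn, C9 is joined to N7 by a double bond, and N7 is joined to N4 by another.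

The alkyne is `FC(F)[C:3]#[CH:2]`. Its triple bond joins C3 and C2. C2 is the terminal carbon and carries one hydrogen. C3 carries a difluoromethyl group, a carbon with two fluorine atoms and one hydrogen. Two groups, then, sit on the reacting atoms: the phenyl group on C9 and the difluoromethyl group on C3.

Now bring the ends of the chain to the ends of the triple bond. C9 meets C3, and C9-C3 forms. N4 meets C2, and N4-C2 forms. Each of these two new bonds joins one end of the chain to one end of the alkyne. The product is `FC(F)[C:3]1=[CH:2][N:4]=[N:7][C@H:9]1c1ccccc1`. Reading round it, you pass C3, C2, N4, N7, C9 and come back to C3, a five-membered ring.

In that product C9-N7 drops to a single bond, and C3-C2 drops to a double bond. N4 and N7 are drawn with a double bond between them on both sides of the arrow, and the formal charges of the chain are gone. C2 keeps its hydrogen. C9 keeps its hydrogen and its phenyl group, and it is drawn as a stereocentre. C3 keeps the difluoromethyl group. The two groups now stand on neighbouring ring atoms, C9 and C3, joined by the new bond. Every atom of the two partners stands in the product.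

A bond's progress is the share made of its change in Wiberg bond order from end to end of the path; the energies, electronic, in the gas phase, at B3LYP-D3(BJ)/def2-SVP, count from the complex of the two partners. The step has a barrier of 15.1 kcal/mol and a reaction energy of -46.0 kcal/mol. The saddle point has C9-C3 at 2.25 Å (bond order 0.28) and N4-C2 at 2.27 Å (bond order 0.28). 26%: so far, on the mean, the two forming bonds have come at the saddle point; over 277 steps of the class, computed alike, the median is 26%, and the middle eight tenths run from 23% to 29%: this step lies inside that span. Halved at the median of their reaction energies, -44.4 kcal/mol, these steps show a median of 25% at the saddle points of the more downhill half and of 28% in the other half: in this class the bonds have come less far at the saddle points of the more downhill steps; this step is of the more downhill half. Three classes, computed alike and ordered by their median reaction energies, each with that median and, behind it, the median of how far the bonds have come at its saddle points: this step's own class, 277 steps: -44.4 kcal/mol, 26%; 185 steps of the kind a 4 pi electrocyclic ring closure of a pentadienyl cation: -20.9 kcal/mol, 29%; 354 steps of the kind a four-electron ring opening of a 1-azetine: -6.3 kcal/mol, 47%. On a next step of this step's class allow for 3 points to either side of the class's median: eight of ten or more of its steps lie within that; less far the more downhill that next step is.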